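Take the step `C/[N:2]=[CH:7]/[N-:6][N+:5]#[C:9]c1cccnc1>>C[n:2]1[cH:7][n:6][n:5][c:9]1-c1cccnc1` and look at what sits on its reacting atoms. What does N2 carry? A methyl group, and a double bond to C7. What does C7 carry? One hydrogen, and a single bond to N6. N6 has no substituent of its own: it bears a formal negative charge and is bonded to N5. N5 has no substituent either: it bears a formal positive charge and is joined by a triple bond to C9. And C9? Its one further neighbour is a pyridine ring, attached through a ring carbon with one carbon between that point and the ring nitrogen. Read along the reactant and you pass through an open chain of five atoms: N2, C7, N6, N5, C9. The methyl group stands at one end of that chain, the pyridine ring at the other.

The step drawn here, read from left to right, is a ring closure of an N-imidoyl nitrile imine to a 4H-1,2,4-triazole.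

Now walk through the changes, using the drawings alone. Which bond forms? C9-N2 forms, joining the two ends of the chain, and this is the one new bond of the step. Which bond breaks? None does: every bond of the chain is still present in the product, though several are drawn differently. What becomes of them? N6-C7 rises to a double bond. C7-N2 drops to a single bond. C9-N5 is drawn triple in the reactant and double in the product. The nitrogen-nitrogen bond is drawn single on both sides.

What do the substituents do? They stay where they were. The methyl group remains on N2, the hydrogen on C7, the pyridine ring on C9. Both atoms of the new bond therefore carry a substituent, while N5 and N6 carry none. The product has a five-membered ring, made of N2, C7, N6, N5 and C9, with the pyridine ring attached to it by a single bond. Its drawing shows no formal charges, whereas the reactant has two, on the neighbouring atoms N6 and N5.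

Energies are electronic, at B3LYP-D3(BJ)/def2-SVP in the gas phase, counted from the minimum at the reactant end of the path; how far a bond has come means the share made of its change in Wiberg bond order between the path's two ends. The barrier comes to 5.8 kcal/mol, the reaction energy to -51.8 kcal/mol. The saddle point has C9-N2 at 2.46 Å (bond order 0.19). At the saddle point the forming bond has come 12% of its way; its class, 39 steps computed alike, has a median of 11%, with eight of ten from 10% to 12%: this step lies at the upper edge of that span, within a point of its end. Of these steps the half with a reaction energy of -50.8 kcal/mol or under has its saddle points at a median of 11%, the other half at 11%: within a point of each other: in this class the two halves do not part; this step is of the more downhill half. Taken class by class, 167 classes computed alike: the classes' saddle points lie at a median of 26% in the third with the most downhill median reaction energies (-107.9 kcal/mol to -35.0 kcal/mol), 39% in the middle third, 51% in the third at the uphill end (-7.8 kcal/mol to +38.4 kcal/mol); this step's class, at -50.8 kcal/mol, belongs to the first third; for related steps textbooks know this direction, the more downhill the earlier the saddle point, as the Hammond postulate. In this step's class the bonds have come within one point of the class's median in eight of ten or more of the steps: so much to allow for on a next step of the class. This step's reaction energy is better taken from ωB97M-V/def2-TZVP, which on the same geometries gives -60.7 kcal/mol. At ωB97M-V/def2-TZVP the median reaction energy for this step's class would be about -59 kcal/mol in place of -50.8 kcal/mol.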